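`C[C:2](Cl)=[C:8]=O.FC(F)(F)C=[C:6]=[O:9]`

What happens at C2-C6, C8-O9, C2-C8 and C6-O9 in the step `C[C:2](Cl)=[C:8]=O.FC(F)(F)C=[C:6]=[O:9]>>C[C@:2]1(Cl)[C:8](=O)[O:9]/[C:6]1=C/C(F)(F)F`, and what does the calculation give for its barrier and for a next step of its class?

The step drawn here, read from left to right, is a [2+2] cycloaddition of two ketenes to a 4-alkylidene beta-lactone (the diketene type).

Two bonds have to be made: C2-C6 forms, and C8-O9 forms, each joining an atom of one ketene to an atom of the other. No drawn bond has to be broken outright. Two double bonds give up their second bond: C2-C8 drops to a single bond, and C6-O9 drops to a single bond.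

One ketene, `C[C:2](Cl)=[C:8]=O`, brings C2 and C8. C2 is its substituted end and bears a methyl group and a chlorine atom; C8 is its central carbon and carries a terminal oxygen. The other ketene, `[O:9]=[C:6]=CC(F)(F)F`, brings C6 and O9. C6 is its central carbon, double-bonded to O9 on one side and on the other to a methine carbon that bears a hydrogen and the trifluoromethyl group. The double bond from C8 to its terminal oxygen and the double bond from C6 to the methine carbon remain double as drawn.

In the product, `C[C@:2]1(Cl)[C:8](=O)[O:9]/[C:6]1=C/C(F)(F)F`, the new bonds close a four-membered ring of C2, C8, O9 and C6. C2 is a stereocentre bearing the methyl group, the chlorine atom, C6 and C8. C8 is the carbonyl carbon of a lactone, and C6 bears an exocyclic double bond, drawn with the trifluoromethyl group trans to O9.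

Geometries from B3LYP-D3(BJ)/def2-SVP; on them electronic energies in the gas phase, barriers from the separated molecules. This step's barrier is 15.2 kcal/mol at B3LYP-D3(BJ)/def2-SVP and 18.2 kcal/mol at ωB97M-V/def2-TZVP: it moves by +3.0 kcal/mol. Eight of ten of the 266 steps of its class computed alike show a move between +0.7 kcal/mol and +3.4 kcal/mol, with a median of +2.4 kcal/mol: this step lies inside that span. The barrier at B3LYP-D3(BJ)/def2-SVP with the class's median added came within 1.7 kcal/mol of the barrier at ωB97M-V/def2-TZVP in eight of ten or more of these steps: allow for as much on a next step of the class. Held against this step: the sum, 17.6 kcal/mol, lies 0.6 kcal/mol from the barrier at ωB97M-V/def2-TZVP, 18.2 kcal/mol: inside the allowance.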